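The cyanomethyl member is `CO[C:5]1=[CH:4][C:6](=O)[C@@H:1]1CC#N>>CO/[C:5]([CH:4]=[C:6]=O)=[CH:1]/CC#N`, and the trifluoromethoxy member is `CO[C:5]1=[CH:4][C:6](=O)[C@@H:1]1OC(F)(F)F>>CO/[C:5]([CH:4]=[C:6]=O)=[CH:1]/OC(F)(F)F`. The pair shown is made of two reactions of a single class: each time, from left to right as drawn, an electrocyclic ring opening of a cyclobutenone to a vinylketene.

The single change between the two structures is the group on C1: cyanomethyl in the cyanomethyl member, trifluoromethoxy in the trifluoromethoxy member. The cyanomethyl group is attached through its methylene carbon, the trifluoromethoxy group through its oxygen. The left-hand side of each reaction is a cyclobutenone, a four-membered ring. Its ring atoms run C1, C5, C4, C6 and back to C1, with a double bond between C4 and C5; C6 carries the ketone oxygen, and C5 carries a methoxy group. The right-hand side of each reaction is an open-chain vinylketene, with C6 as the ketene carbon and the chain running C6, C4, C5, C1. In both members, C6-C1 breaks and the ring is gone. C6-C4 rises to a double bond, C5-C1 rises to a double bond, and C4-C5 drops to a single bond. On the left-hand side, the changed group sits on an atom of the bond that breaks. On the right-hand side, it sits on C1 at the end of the chain, on an atom of the new double bond to C5.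

Reactants and products keep the structures optimised at B3LYP-D3(BJ)/def2-SVP, at whichever level their energy is computed; lower means more negative or less positive, and a lower member is named only where the two differ by more than 1.0 kcal/mol; only the level changes; the reaction energies stay electronic and in the gas phase; for both members the reaction energy is taken between the reactant and the product, each at its lowest located minimum, right-hand side less left-hand side. At B3LYP/def2-SVP the reaction energy of the cyanomethyl member is 2.1 kcal/mol and that of the trifluoromethoxy member 1.9 kcal/mol, 0.2 kcal/mol from each other: no lower member is named. Taken at B3LYP-D3(BJ)/def2-SVP, the reaction energy is 2.2 kcal/mol in the cyanomethyl member's case and 1.0 kcal/mol in the trifluoromethoxy member's; the difference comes to 1.2 kcal/mol, and the lower value belongs to the trifluoromethoxy member. Run the trifluoromethoxy member's reaction forwards and the cyanomethyl member's backwards, on paper: the energy of that exchange is the trifluoromethoxy member's reaction energy less the cyanomethyl member's. The shifts from B3LYP/def2-SVP to B3LYP-D3(BJ)/def2-SVP are +0.1 kcal/mol (the cyanomethyl member) and -0.9 kcal/mol (the trifluoromethoxy member): the difference goes from -0.2 kcal/mol to -1.2 kcal/mol, a change of 1.0 kcal/mol. The count for this class covers 350 pairs built from 307 reactions: a reaction energy shifts by 0.6 kcal/mol in the median, a difference by 0.4 kcal/mol (sizes only); eight in ten differences change by 0.8 kcal/mol at most; of 253 pairs with a lower member at B3LYP/def2-SVP, that member is still the lower at B3LYP-D3(BJ)/def2-SVP in 238, the other one in none, and the call is too close in 15; this pair is one of the pairs counted for the class. Looking ahead to the next pair of this class, take the difference at B3LYP-D3(BJ)/def2-SVP to be its value at B3LYP/def2-SVP: within 0.8 kcal/mol of that value eight times out of ten; the ranking is kept in 238 of 253 ranked pairs; a difference changes by 0.4 kcal/mol in the median, a reaction energy on its own shifts by 0.6 kcal/mol: more, though not twice as much; the 0.8 kcal/mol reflects how the differences scatter, not how accurate either level is. This pair's own difference changes by 1.0 kcal/mol between the two settings, outside the rule's 0.8 kcal/mol; no ranking can be given at B3LYP/def2-SVP; at B3LYP-D3(BJ)/def2-SVP the trifluoromethoxy member is the lower.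

How often such an estimate holds was counted on some computed cases of the class; for further cases it may hold less often.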